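In the reactant `[CH2-:5][S@@+:1](C)[CH2:3][CH2:9]c1ccccc1F`, the sulfur S1 carries a formal positive charge and three carbon groups: a methyl group, the methylene C5 with a formal negative charge, and the methylene C3 of a two-carbon chain. C3 is joined to C9, which bears the hydrogen H9, a second hydrogen and a phenyl ring with a fluorine on the ring carbon adjacent to the point of attachment. The reaction as drawn is `C[S@+:1]([CH2-:5])[CH2:3][CH2:9]c1ccccc1F>>C[S:1][CH3:5].Fc1ccccc1[CH:9]=[CH2:3]`. The step drawn here, read from left to right, is an alpha',beta elimination of a free sulfonium ylide over five centres, the ylide carbon taking the beta hydrogen, giving an alkene and a sulfide. The reacting atoms are C5, S1, C3, C9 and H9. H9-C5 forms, H9-C9 breaks, C3-S1 breaks, and C9-C3 rises to a double bond. In the neutral sulfide `C[S:1][CH3:5]`, S1 bears two methyl groups, one of them built from C5 and H9. The alkene `[CH2:3]=[CH:9]c1ccccc1F` has its new double bond between C9, which now bears the ring and one hydrogen, and C3, which bears two hydrogens. Neither product carries a formal charge. The class here is one where one molecule passes through the saddle point; the barriers stand above the reactant at its lowest located minimum, and B3LYP-D3(BJ)/def2-SVP, gas phase, supplied energies, geometries and harmonic frequencies. A barrier with zero-point energy is the electronic barrier plus the change in the energy that vibrations retain at absolute zero. On this step a correction of -2.2 kcal/mol links the electronic barrier, 8.9 kcal/mol, to the barrier with zero-point energy, 6.7 kcal/mol. Counted over 62 of the class's steps, the correction has a median of -2.2 kcal/mol; the middle four fifths reach from -2.4 kcal/mol to -1.9 kcal/mol; the step told here lies inside that range. The electronic barrier of a further step, lowered by 2.2 kcal/mol, estimates the barrier with zero-point energy; the margin, 0.3 kcal/mol, was enough for at least four in five counted steps. 8.9 kcal/mol less 2.2 kcal/mol leaves 6.7 kcal/mol; computed: 6.7 kcal/mol; the gap, 0.0 kcal/mol, lies inside the margin. With the geometries unchanged, a better level, ωB97M-V/def2-TZVP, gives this step an electronic barrier of 16.1 kcal/mol.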